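How high is the barrier for this step, and what exactly does that number mean?

Start with the structures as drawn: `C[N:3](C)C.CC[CH:1](CC)[Cl:5]>>CC[CH:1](CC)[N+:3](C)(C)C.[Cl-:5]`. The nitrogen N3 carries three methyl groups. The carbon C1 carries one hydrogen, two ethyl groups and the chlorine Cl5. N3-C1 forms and C1-Cl5 breaks, which leaves a cation on the nitrogen side and a free chloride. Two neutral molecules go in, and two ions come out.

The step drawn here, read from left to right, is a Menshutkin reaction (an amine with an alkyl halide).

From these structures alone one would expect the ethyl groups on C1 and the methyl groups on N3 to press against each other as the nitrogen comes in. The forecaster reasoned that this would lift the barrier above that of a methyl or primary chloride. It also judged that chloride would be only a moderate leaving group. It thought that no neighbouring unsaturation would be there to help the transition structure.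

On the reaction energy the forecaster reasoned that making a cation and an anion from neutral molecules would be costly. It expected the polar continuum to pay back much of that cost but not all of it. It thought the new N3-C1 bond would be somewhat stronger than the lost C1-Cl5 bond. It argued that compression around the quaternary nitrogen would eat into that gain. On balance it expected the products to lie below the reactants.

To put numbers on all this we need a convention: barriers are counted from the separated molecules; unless something else is named they are given in electronic energy, in a conductor-like polarizable continuum model of acetonitrile, at ωB97M-V/def2-TZVP//B3LYP-D3(BJ)/ma-def2-SVP (with p functions on hydrogen); the geometries were optimised in that medium too. The natural place to begin is the bare saddle point, and there the calculation gives a barrier of 18.1 kcal/mol in electronic energy above the separated molecules at ωB97M-V/def2-TZVP//B3LYP-D3(BJ)/ma-def2-SVP (with p functions on hydrogen) in a conductor-like polarizable continuum model of acetonitrile.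

The blind forecast of 30.0 kcal/mol for the barrier in electronic energy above the separated molecules at ωB97M-V/def2-TZVP//B3LYP-D3(BJ)/ma-def2-SVP (with p functions on hydrogen) in a conductor-like polarizable continuum model of acetonitrile came out 11.9 kcal/mol too high.

Now climb the ladder one rung at a time. The first correction brings in the vibrations, and the step shows a barrier of 18.7 kcal/mol in electronic energy with zero-point energy above the separated molecules at ωB97M-V/def2-TZVP//B3LYP-D3(BJ)/ma-def2-SVP (with p functions on hydrogen) in a conductor-like polarizable continuum model of acetonitrile. Thermal terms come next, and the step then has a barrier of 18.9 kcal/mol in enthalpy above the separated molecules at ωB97M-V/def2-TZVP//B3LYP-D3(BJ)/ma-def2-SVP (with p functions on hydrogen) in a conductor-like polarizable continuum model of acetonitrile. Then comes the next rung: going from electronic energy to free energy (harmonic, 1 atm) at B3LYP-D3(BJ)/ma-def2-SVP (with p functions on hydrogen) in a conductor-like polarizable continuum model of acetonitrile raises the barrier, counted from the separated molecules, by 11.7 kcal/mol. That leaves the step with a barrier of 29.8 kcal/mol in free energy (harmonic, 1 atm) above the separated molecules at ωB97M-V/def2-TZVP//B3LYP-D3(BJ)/ma-def2-SVP (with p functions on hydrogen) in a conductor-like polarizable continuum model of acetonitrile.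

The treatment of low modes after Grimme gives each vibration an entropy between that of a harmonic oscillator and that of a free rotor, and the softer the vibration, the closer it lies to the rotor, while zero-point energy and enthalpy stay harmonic. With that treatment the calculation reaches a barrier of 30.5 kcal/mol in free energy (low modes after Grimme, 1 atm) above the separated molecules at ωB97M-V/def2-TZVP//B3LYP-D3(BJ)/ma-def2-SVP (with p functions on hydrogen) in a conductor-like polarizable continuum model of acetonitrile.

The remaining choice is the standard state, and one option is a barrier of 27.9 kcal/mol in free energy (harmonic, 1 M) above the separated molecules at ωB97M-V/def2-TZVP//B3LYP-D3(BJ)/ma-def2-SVP (with p functions on hydrogen) in a conductor-like polarizable continuum model of acetonitrile. Its partner is a barrier of 28.6 kcal/mol in free energy (low modes after Grimme, 1 M) above the separated molecules at ωB97M-V/def2-TZVP//B3LYP-D3(BJ)/ma-def2-SVP (with p functions on hydrogen) in a conductor-like polarizable continuum model of acetonitrile.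

Now for where the step leads. The path ends with a reaction energy in electronic energy between the minima at the two ends of the path at B3LYP-D3(BJ)/ma-def2-SVP (with p functions on hydrogen) in a conductor-like polarizable continuum model of acetonitrile that comes to -19.2 kcal/mol. The calculation adds a reaction energy in electronic energy between the minima at the two ends of the path at ωB97M-V/def2-TZVP//B3LYP-D3(BJ)/ma-def2-SVP (with p functions on hydrogen) in a conductor-like polarizable continuum model of acetonitrile that comes to -13.7 kcal/mol. The step also shows a reaction energy in electronic energy between the separate, relaxed molecules of the two sides at ωB97M-V/def2-TZVP//B3LYP-D3(BJ)/ma-def2-SVP (with p functions on hydrogen) in a conductor-like polarizable continuum model of acetonitrile that comes to -13.4 kcal/mol.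

The blind forecast of -4.0 kcal/mol for the reaction energy in electronic energy between the separate, relaxed molecules of the two sides at ωB97M-V/def2-TZVP//B3LYP-D3(BJ)/ma-def2-SVP (with p functions on hydrogen) in a conductor-like polarizable continuum model of acetonitrile came out 9.4 kcal/mol too high.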